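`C[NH:1][NH:8][CH2:2][CH:4]=O`

Both reactants carry the same chain: a methylamino nitrogen N1 bonded to a second nitrogen N8, then the methylene carbon C2, then the aldehyde carbon C4. The hydrogen member is `CNNCC=O` and the methyl member is `CNN(C)CC=O`. Written out with labels, the hydrogen case is `C[NH:1][NH:8][CH2:2][CH:4]=O>>[NH:8]=[CH2:2].C[NH:1][CH:4]=O`. In the drawn structures N1-C4 forms, C2-C4 breaks and N8-N1 breaks, and C2-N8 rises to a double bond. The four reacting atoms form a ring of four at the saddle point. The products are a formamide, `CNC=O`, and an imine, `C=N` or `C=NC`.

The one change sits on N8 itself, an atom of that ring. N8 gives up its bond to N1 and becomes the imine nitrogen. The group on it is either a hydrogen or a methyl.

From the structures alone, the forecaster reasoned that a methyl on N8 would act as a donor and help this nitrogen carry iminium-like positive character. It reasoned further that the methyl should give a more substituted and more stable imine. The forecaster thought that the extra group would also weaken the nitrogen-nitrogen link in the reactant by pressing the neighbouring lone pairs on each other. Any penalty from the added group in a tight ring was expected to be small. The forecaster argued that the hydrogen on N8 might make a weak contact with the carbonyl oxygen in the reactant, which would stabilise that reactant a little. On balance the methyl case was expected to have the lower barrier by a modest margin.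

For the energies, the level is B3LYP-D3/TZVP in the gas phase and the energies are given in electronic energy, unless something else is named; a barrier is counted from the reactant as the data set optimised it on its own. The energies are the RGD1 data set's own, at B3LYP-D3/TZVP; the set assigned each saddle point to its reaction with a trained classifier and reports no path followed from any of them at a DFT level; bond orders and charges are ours, at B3LYP-D3(BJ)/def2-SVP on the data set's geometries.

On the direction of the effect: the blind forecast that the methyl member would have the lower barrier holds: the barrier in electronic energy at B3LYP-D3/TZVP in the gas phase (above the reactant as the data set optimised it on its own) for the hydrogen member, 55.0 kcal/mol, is higher than that for the methyl member, 51.8 kcal/mol. The calculation says that the barrier in electronic energy at B3LYP-D3/TZVP in the gas phase (above the reactant as the data set optimised it on its own) of the methyl member lies 3.2 kcal/mol below that of the hydrogen member. On the size of the gap: the blind forecast of 2.0 kcal/mol for the gap by which the methyl member would lie below the other, both barriers taken in electronic energy at B3LYP-D3/TZVP in the gas phase (above the reactant as the data set optimised it on its own), came out 1.2 kcal/mol too small, which counts as a hit.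

Now the two saddle points side by side. For what comes next, the bond orders are of Wiberg's kind, in the IAO basis and the charges are IAO charges, at B3LYP-D3(BJ)/def2-SVP on the data set's geometries. The changed group stands on N8, and the charge there is the natural thing to ask about: the charge on N8 at the transition state of the hydrogen member, -0.29 e, is more negative than that at the transition state of the methyl member, -0.14 e. For the rest of the ring, the two members are about the same in the N1-C4 distance, the C2-C4 distance, the N8-N1 distance, the charge on C4, the charge on C2 and the charge on N1, all at the transition state.

On how far the bonds have come, N1-C4 is further along than C2-C4 at the transition state of the hydrogen member. Likewise, at the transition state of the methyl member, C2-C4 is less advanced than N1-C4. The bond next to the methyl is N8-N1, and N8-N1 is further along than C2-C4 at the transition state of the methyl member. As to position, the transition state is central in both members.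

What remains is the product side, where the imine keeps the group on N8: the reaction energy in electronic energy at B3LYP-D3/TZVP in the gas phase (between the molecules of the two sides, each as the data set optimised it on its own) for the methyl member, -21.7 kcal/mol, is lower than that for the hydrogen member, -19.4 kcal/mol.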